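Isopropyl member: `CC(C)[N+:2](=[CH2:3])[B-:9](F)(F)[CH2:6]/[CH:7]=[CH:4]/C>>CC(C)[N:2]([CH2:3][C@H:4](C)[CH:7]=[CH2:6])[B:9](F)F`

Dimethoxymethyl member: `COC(OC)[N+:2](=[CH2:3])[B-:9](F)(F)[CH2:6]/[CH:7]=[CH:4]/C>>COC(OC)[N:2]([CH2:3][C@H:4](C)[CH:7]=[CH2:6])[B:9](F)F`

Each of the two reactions drawn here, read from left to right, is a transfer of the allyl group from boron to the imine carbon within the adduct of an allylborane with an imine, over a ring of six, giving an aminoborane.

Same in both: the reacting core. N2 carries a formal plus charge and a double bond to the methylene carbon C3. It is also bonded to B9, which carries a formal minus charge and two fluorines. B9 holds a chain of four carbons through C6, with a double bond between C7 and C4 and a methyl group on C4. Bond changes, identical for both members: C4-C3 forms and C6-B9 breaks. The ring runs N2, C3, C4, C7, C6, B9. Around it, C7-C6 rises to a double bond, while C4-C7 and N2-C3 each drop to a single bond.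

The one thing changed is the group on N2. In the isopropyl member, N2 bears a carbon with two methyl groups and one hydrogen; in the dimethoxymethyl member, a carbon with two methoxy groups and one hydrogen. The group stands outside the ring, on a ring atom next to both C3 and B9.

Each product is neutral: N2 bears the group, a boron B9 with its two fluorines, and C3, now linked to C4. C4 is a stereocentre carrying the methyl group and a vinyl end, C7-C6.

Either member's barrier starts from the reactant at its lowest located minimum; the numbers compared are electronic energies in the gas phase; the geometries come from B3LYP-D3(BJ)/def2-SVP for both levels; at 1.0 kcal/mol or less a gap counts as too close to call. Each member's transition state is a boat; the chair paths are not compared here.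

The barriers at M06-2X/def2-TZVP are 17.5 kcal/mol for the isopropyl member and 12.3 kcal/mol for the dimethoxymethyl member; the gap is 5.2 kcal/mol, and the lower barrier is the dimethoxymethyl member's.

At ωB97M-V/def2-TZVP the barrier is 18.7 kcal/mol for the isopropyl member and 13.0 kcal/mol for the dimethoxymethyl member: the two lie 5.7 kcal/mol apart, and the dimethoxymethyl member has the lower barrier.

With the change of level the isopropyl member's barrier moves by +1.2 kcal/mol and the dimethoxymethyl member's by +0.7 kcal/mol: the gap (the dimethoxymethyl member's barrier less the isopropyl member's) goes from -5.2 kcal/mol to -5.7 kcal/mol and so moves by 0.5 kcal/mol.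

Over 182 counted pairs, made of 134 reactions of this class, by size, the median move is 0.9 kcal/mol for a barrier and 0.2 kcal/mol for a gap, and eight gaps of ten move by 0.4 kcal/mol or less; taken over the 130 pairs whose gap is called at M06-2X/def2-TZVP: the same order at ωB97M-V/def2-TZVP in 127, the other order in none, too close to call in 3; this pair is among those counted.

If a further pair of this class is in question, the gap at ωB97M-V/def2-TZVP is estimated as the gap at M06-2X/def2-TZVP, plus or minus 0.4 kcal/mol in eight cases of ten; a single barrier is another matter: its median move, 0.9 kcal/mol, is at least twice the gap's, 0.2 kcal/mol; these numbers leave aside how near either level comes to the truth.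

This pair's gap moves by 0.5 kcal/mol, beyond the allowance of 0.4 kcal/mol; the dimethoxymethyl member has the lower barrier at M06-2X/def2-TZVP and at ωB97M-V/def2-TZVP alike: the order holds.

How often such an estimate holds was counted on some computed cases of the class; for further cases it may hold less often.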